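In `COC(=O)c1ccc([C@@H:4]2[CH:2]=[CH:6][CH2:3][S@@:1](=O)[O:9]2)cc1>>COC(=O)c1ccc(/[CH:4]=[CH:2]/[CH:6]=[CH2:3])cc1.O=[S:1]=[O:9]` two bonds have to break, C3-S1 and C4-O9. The reactant holds a ring of six atoms, C4, C2, C6, C3, S1 and O9, and C4 carries the benzene ring with its ester group. As drawn, C2-C4 rises to a double bond and C3-C6 rises to a double bond. O9-S1 rises to a double bond, and C6-C2 drops to a single bond. As drawn, from left to right, this step is a retro-hetero-Diels-Alder loss of sulfur dioxide from a sultine to a diene.

At the saddle point the reacting atoms form a ring of six atoms, and the shape is exo. The saddle point and the minima on both sides were optimised at B3LYP-D3(BJ)/def2-SVP; each other level named here is a single point on those structures. Two questions are open. How high is the barrier at the level of the geometry, and how far does the number differ from level to level?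

The first question comes first. Barriers are counted from the reactant at its lowest located minimum; unless something else is named they are given in electronic energy, in the gas phase, at B3LYP-D3(BJ)/def2-SVP. The calculation yields a 15.7 kcal/mol barrier in electronic energy above the reactant at its lowest located minimum at B3LYP-D3(BJ)/def2-SVP in the gas phase. Beside it stands a reaction energy in electronic energy between the separate, relaxed molecules of the two sides at B3LYP-D3(BJ)/def2-SVP in the gas phase that comes to 9.1 kcal/mol.

What happens when the basis set alone is changed, at B3LYP-D3(BJ)/6-31G(d)? This single point has a 14.3 kcal/mol barrier in electronic energy above the reactant at its lowest located minimum at B3LYP-D3(BJ)/6-31G(d)//B3LYP-D3(BJ)/def2-SVP in the gas phase. For the two sides it has a reaction energy in electronic energy between the separate, relaxed molecules of the two sides at B3LYP-D3(BJ)/6-31G(d)//B3LYP-D3(BJ)/def2-SVP in the gas phase that comes to 7.8 kcal/mol. In electronic energy in the gas phase, the change from B3LYP-D3(BJ)/def2-SVP to B3LYP-D3(BJ)/6-31G(d)//B3LYP-D3(BJ)/def2-SVP lowers the barrier, counted from the reactant at its lowest located minimum, by 1.4 kcal/mol.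

Now another functional, on the basis set of the geometry's own level: what does ωB97X-D/def2-SVP give? The answer for the saddle point is a 24.3 kcal/mol barrier in electronic energy above the reactant at its lowest located minimum at ωB97X-D/def2-SVP//B3LYP-D3(BJ)/def2-SVP in the gas phase. The two sides come with a reaction energy in electronic energy between the separate, relaxed molecules of the two sides at ωB97X-D/def2-SVP//B3LYP-D3(BJ)/def2-SVP in the gas phase that comes to 12.5 kcal/mol. In electronic energy in the gas phase, the change from B3LYP-D3(BJ)/def2-SVP to ωB97X-D/def2-SVP//B3LYP-D3(BJ)/def2-SVP raises the barrier, counted from the reactant at its lowest located minimum, by 8.6 kcal/mol.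

The same functional takes two further basis sets. What comes out at ωB97X-D/def2-TZVP? The single point there yields a 19.4 kcal/mol barrier in electronic energy above the reactant at its lowest located minimum at ωB97X-D/def2-TZVP//B3LYP-D3(BJ)/def2-SVP in the gas phase. Next to that barrier stands a reaction energy in electronic energy between the separate, relaxed molecules of the two sides at ωB97X-D/def2-TZVP//B3LYP-D3(BJ)/def2-SVP in the gas phase that comes to 2.3 kcal/mol. In electronic energy in the gas phase, the change from B3LYP-D3(BJ)/def2-SVP to ωB97X-D/def2-TZVP//B3LYP-D3(BJ)/def2-SVP raises the barrier, counted from the reactant at its lowest located minimum, by 3.7 kcal/mol.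

And at ωB97X-D/6-311+G(d,p)? Here the saddle point has a 21.6 kcal/mol barrier in electronic energy above the reactant at its lowest located minimum at ωB97X-D/6-311+G(d,p)//B3LYP-D3(BJ)/def2-SVP in the gas phase. The two sides come with a reaction energy in electronic energy between the separate, relaxed molecules of the two sides at ωB97X-D/6-311+G(d,p)//B3LYP-D3(BJ)/def2-SVP in the gas phase that comes to 9.0 kcal/mol. In electronic energy in the gas phase, the change from B3LYP-D3(BJ)/def2-SVP to ωB97X-D/6-311+G(d,p)//B3LYP-D3(BJ)/def2-SVP raises the barrier, counted from the reactant at its lowest located minimum, by 5.9 kcal/mol.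

One functional remains: what does M06-2X/6-311+G(d,p) give for the same structures? The calculation arrives at a 24.1 kcal/mol barrier in electronic energy above the reactant at its lowest located minimum at M06-2X/6-311+G(d,p)//B3LYP-D3(BJ)/def2-SVP in the gas phase. Beside that barrier stands a reaction energy in electronic energy between the separate, relaxed molecules of the two sides at M06-2X/6-311+G(d,p)//B3LYP-D3(BJ)/def2-SVP in the gas phase that comes to 14.6 kcal/mol. In electronic energy in the gas phase, the change from B3LYP-D3(BJ)/def2-SVP to M06-2X/6-311+G(d,p)//B3LYP-D3(BJ)/def2-SVP raises the barrier, counted from the reactant at its lowest located minimum, by 8.4 kcal/mol.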